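The diene `[CH2:3]=[CH:7][CH:1]=[CH2:8]` carries no substituent: C3 and C8 are methylene ends, and C7 and C1 are its two inner carbons, each with one hydrogen. The dienophile `O=C[C:5](F)=[CH2:2]` is unsymmetrical. Its C2 is a bare methylene end, while C5 bears two groups, a fluorine atom and a formyl group. The reaction as drawn is `[CH2:3]=[CH:7][CH:1]=[CH2:8].O=C[C:5](F)=[CH2:2]>>O=C[C@:5]1(F)[CH2:8][CH:1]=[CH:7][CH2:3][CH2:2]1`. Two bonds form, C3-C2 and C8-C5, and a ring of six atoms closes. Within that ring, C7-C1 rises to a double bond, C3-C7 drops to a single bond, C1-C8 drops to a single bond, and C2-C5 drops to a single bond. The fluorine atom and the formyl group stay on C5, which is now also bonded to C2 and C8. The drawn products, `O=C[C@]1(F)CC=CCC1` for the exo path and `O=C[C@@]1(F)CC=CCC1` for the endo path, are mirror images, but the configuration drawn at C5 is arbitrary: each path gives both enantiomers.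

Both paths make the same two bonds. They go by two names, endo and exo, and the reference group is the formyl group: on the endo path it points towards the diene's two inner carbons, on the exo path away from them. In both, the carbonyl group on C5 is s-cis, with its oxygen on the same side of its bond to C5 as the double bond C2-C5.

The forecaster reasoned that the two paths would differ only in which substituent on C5 faced the diene. On the endo path the carbonyl carbon should lie close to the inner carbons, where the developing pi density could interact favourably with the carbonyl. On the exo path the fluorine lone pairs should face the diene's pi cloud in a mildly repulsive contact, and the formyl group would lose its contact with the inner carbons. The forecaster judged that fluorine would be too compact to undo the endo leaning of such a dienophile. The forecaster expected that the endo path would have the lower barrier.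

For the energies, unless something else is named, barriers are counted from the separated molecules and given in electronic energy, in the gas phase, at ωB97M-V/def2-TZVP//B3LYP-D3(BJ)/def2-SVP. The blind forecast that the endo path would have the lower barrier does not hold: the barrier in electronic energy above the separated molecules at ωB97M-V/def2-TZVP//B3LYP-D3(BJ)/def2-SVP in the gas phase on the endo path, 17.3 kcal/mol, and that on the exo path, 17.6 kcal/mol, are about the same.

Each path can now be followed to its saddle point. At the endo transition state the reacting atoms form a ring of six atoms, and C8-C5 at the endo transition state, 2.56 Å, is longer than C3-C2, 2.05 Å. The exo path has a ring of six atoms at its transition state as well, and C8-C5 at the exo transition state, 2.55 Å, is longer than C3-C2, 2.06 Å.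

How far apart do the two saddle points lie in energy? The barrier in electronic energy above the separated molecules at ωB97M-V/def2-TZVP//B3LYP-D3(BJ)/def2-SVP in the gas phase of the exo path and that of the endo path lie 0.3 kcal/mol apart, which counts as about the same. The endo path and the exo path lie too close to name a winner.

The next question concerns the bonds themselves. The charges are IAO charges and the bond orders are of Wiberg's kind, in the IAO basis, at B3LYP-D3(BJ)/def2-SVP. On these terms, C3-C2 is further along than C8-C5 at the endo transition state, and at the exo transition state, C8-C5 is less advanced than C3-C2. For the position of the saddle points, the transition state is early in both paths. In a direct comparison of the two structures, the two paths are about the same in the C3-C2 distance, the C8-C5 distance, the charge on C3, the charge on C8, the charge on C2 and the charge on C5, all at the transition state.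

At the product side of the fork, the reaction energy in electronic energy between the separate, relaxed molecules of the two sides at ωB97M-V/def2-TZVP//B3LYP-D3(BJ)/def2-SVP in the gas phase on the endo path, -49.5 kcal/mol, and that on the exo path, -49.5 kcal/mol, are about the same. For the same two saddle points, the barrier in electronic energy above the separated molecules at B3LYP-D3(BJ)/def2-SVP in the gas phase on the endo path, 9.6 kcal/mol, and that on the exo path, 10.5 kcal/mol, are about the same.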